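The forecaster saw the drawn structures and the bonds that change, and it saw no number of the calculation. The reaction as drawn is `CC(c1cc(cc(C(C)C)[c:1]1[O-:6])/C=C/c1cccs1)C.[CH3:3][Cl:9]>>CC(c1[c:1]([O:6][CH3:3])c(C(C)C)cc(/C=C/c2cccs2)c1)C.[Cl-:9]`. What happens here is an SN2 attack on an alkyl halide by an aryloxide. The substrate has O6 on ring carbon C1, an isopropyl group on each ring carbon beside C1, and a vinyl bridge to a thiophene ring on the ring carbon opposite C1. The chloromethane has Cl9 on C3. O6-C3 forms and C3-Cl9 breaks.

The forecaster pictured O6 attacking C3 from the side opposite Cl9 with the three hydrogens on C3 inverting as chloride left. It reasoned that the ring would spread the charge away from O6 and pass it through the vinyl bridge into the thiophene. That should make O6 a much weaker attacker than a small localized anion. The forecaster expected this extended conjugation to be partly given up as charge gathered on oxygen and flowed toward chlorine. That loss should raise the barrier. The forecaster thought the two isopropyl groups would mainly shield the oxygen. It expected only a small penalty from them because the methyl carbon would make a small target. The forecaster pictured a roughly central transition state. It expected O6-C3 to stand longer than the final ether bond. It also expected C3-Cl9 to be stretched beyond its length in the chloromethane.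

The energies and geometries are those of OrbMol v2 (a neural network potential). The scale is gas-phase electronic energy, from the complex of both partners, unless said otherwise. The step comes out with a 17.6 kcal/mol barrier. The blind forecast of 20.0 kcal/mol for the barrier lies 2.4 kcal/mol over the calculated value. The barrier rests on one initial conformer.

Wiberg bond orders and charges were computed with GFN2-xTB. Around C3 the structure has an angle O6-C3-Cl9 of 179° at the saddle. The bonds at O6 and C3 carry an O6-C3 bond order of 0.38 in the transition structure, a C3-Cl9 bond order of 0.49 and a C1-O6 bond order of 1.29. As for the two partners, the substrate has given up charge at the saddle point, and the chloromethane has taken up charge at the transition state.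

For the forming bond the computation gives O6-C3 at 1.45 Å in the path's last minimum and O6-C3 measuring 1.99 Å in the transition state. The forecast of 2.00 Å for O6-C3 is 0.01 Å longer than the calculated value. The breaking bond shows C3-Cl9 measuring 1.80 Å at the reactant end and C3-Cl9 measuring 2.27 Å at the saddle. The guess of 2.14 Å for C3-Cl9 is 0.13 Å shorter than the calculated value. The potential was fitted to ωB97M-V with def2-TZVPD.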